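`C[N:7]=[N+:3]=[N-:2].C[C:1]1=[C:4](C)C(=O)OC1=O`

The ring to hold in my head is the one at the saddle point: N7, N3, N2, C4 and C1, a ring of five atoms, closed by the two bonds being made. Written out, the reaction is `C[N:7]=[N+:3]=[N-:2].C[C:1]1=[C:4](C)C(=O)OC1=O>>C[N:7]1[N:3]=[N:2][C@:4]2(C)C(=O)OC(=O)[C@:1]12C`.

Take the partners one at a time. Methyl azide, `C[N:7]=[N+:3]=[N-:2]`, is a chain of three nitrogens: N7 carries the methyl group, N3 in the middle carries the formal plus charge, and N2 at the free end carries the formal minus charge. The other partner, `C[C:1]1=[C:4](C)C(=O)OC1=O`, is dimethylmaleic anhydride. As drawn it is a ring of five atoms: one ring oxygen, two carbonyl carbons, and the two carbons of the double bond C1-C4. C1 and C4 each carry one methyl group and are each joined to one carbonyl carbon. Neither has a hydrogen on it. Swap C1 and C4 and the drawing is the same molecule, so attaching N7 to either carbon leads to the same connectivity.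

Now what has to happen. N7-C1 forms and N2-C4 forms, in the same step. Two bonds form and none breaks, so every atom of both partners ends up in `C[N:7]1[N:3]=[N:2][C@:4]2(C)C(=O)OC(=O)[C@:1]12C`. C1-C4 drops to a single bond and remains as the bond shared by the anhydride ring and the new ring. N7-N3 drops to a single bond, and N7 ends with three neighbours: the methyl carbon, N3 and C1. N3-N2 is drawn double in the product, and the formal charges on N3 and N2 are gone from the drawing. C1 ends with four neighbours: its methyl carbon, a carbonyl carbon, C4 and N7. C4 has its methyl carbon, the other carbonyl carbon, C1 and N2. Both are drawn as stereocentres in the product.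

How high is this saddle point?

Energies are electronic, at B3LYP-D3(BJ)/def2-SVP; the barrier is counted from the complex of the two partners; each number in a solvent rests on single points at the gas-phase geometries and is set against the gas phase; 0.5 kcal/mol or less counts as about the same. The calculation finds a barrier of 20.8 kcal/mol in the gas phase for this step. For acetonitrile, the conductor-like model lowers the barrier by 1.1 kcal/mol; SMD lowers it by 1.3 kcal/mol. For toluene, the conductor-like model lowers the barrier by 0.5 kcal/mol; SMD lowers it by 0.7 kcal/mol: the first counts as about the same as in the gas phase. Of the two solvents in the conductor-like model, acetonitrile gives the lower barrier, by 0.6 kcal/mol. By charge is meant the IAO charge. The labelled atoms are N7, N3 and N2 of the azide chain and C1 and C4 of the anhydride's double bond: N7-C1 and N2-C4 are the new bonds, N7-N3 drops to a single bond, C1-C4 drops to a single bond, and N3-N2 is drawn double on both sides. The labelled atoms bear 0.29 e less charge, whatever its sign, at the transition state than at the reactant end of the path. In every 100 steps computed alike whose labelled atoms bear over 0.10 e less charge, signs aside, at the transition state, acetonitrile in the conductor-like model lowers the barrier in 30, raises it in 35 and leaves it about the same in 35: this step belongs to the 30 with the lower barrier; in SMD acetonitrile lowers this step's barrier.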